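The bonds to be made and broken are those between the labelled atoms of this reaction: `Br[C:3]([CH:2]=[CH2:4])=[CH2:7].CC(C)[CH:8]=[O:5]>>CC(C)[C@H:8]1[CH2:7][C:3](Br)=[CH:2][CH2:4][O:5]1`. The step drawn here, read from left to right, is a hetero-Diels-Alder reaction of a diene with a heterodienophile.

C7-C8 forms and C4-O5 forms, and these are the only two new bonds. No bond breaks completely: the other four changes are changes of bond order. C7-C3 drops to a single bond, C2-C4 drops to a single bond, and C8-O5 drops to a single bond, while C3-C2 rises to a double bond.

The diene is a chain of four carbons, in the order C7, C3, C2, C4, with a double bond between C7 and C3, a second double bond between C2 and C4, and a single bond between C3 and C2. C7 and C4 are its two methylene ends. C2 carries one hydrogen, and C3 carries a bromine atom, the one substituent on the chain. The heterodienophile is isobutyraldehyde: C8 carries one hydrogen and an isopropyl group and is double-bonded to O5. No atom in either molecule has a formal charge as drawn.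

The drawn pairing joins the aldehyde carbon C8 to C7, the methylene end attached to the bromine-bearing carbon, and joins O5 to C4, the methylene end attached to C2. At the saddle point the reacting atoms form a ring of six atoms, and the transition state is exo.

The product contains a new six-membered ring of five carbons and one oxygen. C8 now bears the isopropyl group, one hydrogen, C7 and O5, and is drawn with one configuration. The bromine remains on C3, which is now double-bonded to C2.

On geometries from B3LYP-D3(BJ)/def2-SVP throughout: electronic energies in the gas phase, with barriers from the separated molecules. 0.0 kcal/mol: by so much this step's barrier moves from M06-2X/def2-TZVP, 26.6 kcal/mol, to ωB97M-V/def2-TZVP, 26.6 kcal/mol. Its class, 638 steps computed alike, has a median of -0.2 kcal/mol for that change, with eight of ten from -1.2 kcal/mol to +0.8 kcal/mol: this step lies inside that span. A small median move, -0.2 kcal/mol: on a next step of this class computed alike allow for 1.0 kcal/mol around the barrier at M06-2X/def2-TZVP with the median added: so near the sum came to the barrier at ωB97M-V/def2-TZVP in eight of ten or more of these steps. This step's own sum, 26.4 kcal/mol, misses its barrier at ωB97M-V/def2-TZVP by 0.2 kcal/mol: within the allowance.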